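At the start only the drawing can be trusted: `CCO/[C:1]([C:5](C(F)(F)F)=[O:3])=[C:2](\C)[O:9][C:4](C)=O>>CCO/[C:1](=[C:5](\C(F)(F)F)[O:3][C:4](C)=O)[C:2](C)=[O:9]`. On the left, the acetyl carbon C4 is bonded to O9, and O9 stands on C2, which also carries a methyl group. C1 carries the ethoxy group, and C5 bears the trifluoromethyl group and the carbonyl oxygen O3. The step drawn here, read from left to right, is a 1,5-shift of an acyl group between the two oxygens of an enol ester of a 1,3-dicarbonyl compound.

What has to change? O3-C4 forms and O9-C4 breaks. As drawn, C1-C5 rises to a double bond and C2-O9 rises to a double bond. O3-C5 drops to a single bond, and C1-C2 drops to a single bond.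

How hard should that be? In the forecaster's view the carbonyl oxygen O3 would be a weak nucleophile. The forecaster expected C4 to have to become tetrahedral in a constrained ring. The conjugation of the enol ester should be partly interrupted at the saddle. The shift was expected to be hard.

And the balance of the two ends? The forecaster reasoned that the trifluoromethyl group would destabilize the ketone carbon on the left. The forecaster expected an enol carbon carrying the acetoxy oxygen to tolerate that group better. Each side would keep two oxygen donors and one conjugated carbonyl. The product was expected to lie below the reactant.

Any height needs a convention, and here barriers are counted from the reactant at its lowest located minimum; unless something else is named they are given in electronic energy, in the gas phase, at ωB97M-V/def2-TZVP//B3LYP-D3(BJ)/def2-SVP. The calculation arrives at a barrier in electronic energy above the reactant at its lowest located minimum at ωB97M-V/def2-TZVP//B3LYP-D3(BJ)/def2-SVP in the gas phase that comes to 18.6 kcal/mol. The blind forecast of 30.0 kcal/mol for the barrier in electronic energy above the reactant at its lowest located minimum at ωB97M-V/def2-TZVP//B3LYP-D3(BJ)/def2-SVP in the gas phase lies 11.4 kcal/mol over the calculated value.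

Is a bare electronic energy enough? Zero-point energy brings a barrier in electronic energy with zero-point energy above the reactant at its lowest located minimum at ωB97M-V/def2-TZVP//B3LYP-D3(BJ)/def2-SVP in the gas phase that comes to 18.2 kcal/mol. Enthalpy comes with a barrier in enthalpy above the reactant at its lowest located minimum at ωB97M-V/def2-TZVP//B3LYP-D3(BJ)/def2-SVP in the gas phase that comes to 17.6 kcal/mol. Free energy has a barrier in free energy (harmonic, 1 atm) above the reactant at its lowest located minimum at ωB97M-V/def2-TZVP//B3LYP-D3(BJ)/def2-SVP in the gas phase that comes to 19.8 kcal/mol. Does the standard state matter? The answer lies in a barrier in free energy (harmonic, 1 M) above the reactant at its lowest located minimum at ωB97M-V/def2-TZVP//B3LYP-D3(BJ)/def2-SVP in the gas phase that comes to 19.8 kcal/mol.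

The harmonic picture can be questioned for soft vibrations. The treatment of low modes after Grimme gives each vibration an entropy between that of a harmonic oscillator and that of a free rotor, closer to the rotor the softer the vibration, and it leaves zero-point energy and enthalpy harmonic. That treatment yields a barrier in free energy (low modes after Grimme, 1 atm) above the reactant at its lowest located minimum at ωB97M-V/def2-TZVP//B3LYP-D3(BJ)/def2-SVP in the gas phase that comes to 19.2 kcal/mol. Its counterpart for the changed standard state is a barrier in free energy (low modes after Grimme, 1 M) above the reactant at its lowest located minimum at ωB97M-V/def2-TZVP//B3LYP-D3(BJ)/def2-SVP in the gas phase that comes to 19.2 kcal/mol.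

From which structure is the climb counted? The minimum at the reactant end of the path is a starting point of its own, and from it the calculation has a barrier in electronic energy above the minimum at the reactant end of the path at ωB97M-V/def2-TZVP//B3LYP-D3(BJ)/def2-SVP in the gas phase that comes to 17.2 kcal/mol.

Where does the step lead? The path ends with a -0.2 kcal/mol reaction energy in electronic energy between the minima at the two ends of the path at ωB97M-V/def2-TZVP//B3LYP-D3(BJ)/def2-SVP in the gas phase. The geometry level shows a 0.7 kcal/mol reaction energy in electronic energy between the minima at the two ends of the path at B3LYP-D3(BJ)/def2-SVP in the gas phase. The relaxed molecules show a 1.1 kcal/mol reaction energy in electronic energy between the separate, relaxed molecules of the two sides at ωB97M-V/def2-TZVP//B3LYP-D3(BJ)/def2-SVP in the gas phase. The blind forecast of -4.0 kcal/mol for the reaction energy in electronic energy between the separate, relaxed molecules of the two sides at ωB97M-V/def2-TZVP//B3LYP-D3(BJ)/def2-SVP in the gas phase lies 5.1 kcal/mol under the calculated value.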